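Notes to self on the 1,2-hydrogen shift in `CNC(=O)CO`. The forecaster could see the two drawn structures, the list of bonds that change, the method and the medium. It could see no energy, no length and no bond order from the calculation.

What the drawings say is this. The labelled reaction is `O=[C:7](CO)[NH:1][CH3:2]>>O=[C:7](CO)[NH2+:1][CH2-:2]`. N1 carries the methyl carbon C2 on one side and the carbonyl carbon C7 on the other, and C7 also holds a hydroxymethyl group. H2 starts on C2. C2-H2 breaks and N1-H2 forms. C2 and N1 are directly bonded, so the reacting atoms C2, N1 and H2 make a ring of three atoms at the transition state. In the product `[CH2-:2][NH2+:1][C:7](=O)CO` the drawn formal charges are minus on C2 and plus on N1.

Now the forecast. The forecaster reasoned that the lone pair on N1 is shared with the carbonyl group, so that N1 should be a poor place to put a proton. It reasoned that the negative charge left on C2 would have nowhere to spread, with only electrostatic help expected from the neighbouring positive nitrogen. The forecaster thought the hydroxymethyl group too remote to matter for the barrier. It therefore expected the product to lie high above the reactant. The forecaster argued that a hydrogen bridging two directly bonded heavy atoms should have poor orbital overlap during the transfer, and that the high-lying product would add further to the barrier. With such a product the forecaster expected a transition state that looks like the product. The breaking bond to carbon should then be stretched, and the forming bond to nitrogen was expected to be short but still somewhat elongated.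

Then the calculation, geometry to begin with. The starting geometry has C2-H2 at 1.10 Å at the reactant end of the path. The saddle point shows lengths of 1.07 Å for N1-H2 and 1.56 Å for C2-H2 at the transition state. For reference, the ylide has N1-H2 at 1.03 Å at the product end of the path. On the shape of the path, the path runs in one stage.

A convention is needed for the electronic side: bond orders are Wiberg bond orders in the IAO basis and charges are IAO charges, at B3LYP-D3(BJ)/def2-SVP. The calculation gives a bond order of 0.66 for N1-H2 at the transition state and a bond order of 0.22 for C2-H2. As a measure of progress, on average the two forming and breaking bonds stand at 77% of their change in bond order. The amide linkage is worth a look too, and the calculation gives a bond order of 1.09 for N1-C7. For the charges I note the carbon and the migrating hydrogen. The calculation puts -0.28 e on C2 at the reactant end of the path and -0.50 e on C2 at the transition state. For the hydrogen it gives 0.13 e on H2 at the reactant end of the path and 0.32 e on H2 at the transition state.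

How high is the climb? The convention comes in here: energies are given in electronic energy at M06-2X/def2-TZVP//B3LYP-D3(BJ)/def2-SVP in the gas phase, unless something else is named, and a barrier is counted from the minimum at the reactant end of the path. The calculation gives a barrier of 99.8 kcal/mol in electronic energy above the minimum at the reactant end of the path at M06-2X/def2-TZVP//B3LYP-D3(BJ)/def2-SVP in the gas phase. For the step as a whole it gives a reaction energy of 78.6 kcal/mol in electronic energy between the minima at the two ends of the path at M06-2X/def2-TZVP//B3LYP-D3(BJ)/def2-SVP in the gas phase.

Verdicts, item by item. On the energy: the blind forecast of 78.0 kcal/mol for the barrier in electronic energy above the minimum at the reactant end of the path at M06-2X/def2-TZVP//B3LYP-D3(BJ)/def2-SVP in the gas phase came out 21.8 kcal/mol too low. On the forming bond: the blind forecast of 1.26 Å for N1-H2 at the transition state came out 0.19 Å too long. On the breaking bond: the forecast of 1.42 Å for C2-H2 came out 0.14 Å too short, which counts as a hit. On the position of the saddle point: the blind forecast that the transition state would be late holds: this is a late transition state.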